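`N[CH2:4][O:2][CH:3]=O`

Two bonds have to break, C4-H4 and C3-O2, and one new bond, C3-H4, forms, while C4-O2 rises to a double bond. The whole step reads `N[CH2:4][O:2][CH:3]=O>>N[CH:4]=[O:2].O=[CH2:3]`. In the reactant `N[CH2:4][O:2][CH:3]=O`, O2 is the bridge between two carbon atoms: C4, which bears the amino group and H4, and C3, the carbon of the formyl group. H4 and C3 are therefore separated by two atoms only, C4 and O2. When H4 passes from C4 to C3 and the bridge opens at C3-O2, the molecule falls into two pieces. O2 stays with C4 and gives `N[CH:4]=[O:2]`. C3 keeps its own carbonyl oxygen, takes up H4 and leaves as `[CH2:3]=O`. At the saddle point the reacting atoms C4, H4, C3 and O2 form a ring of four atoms.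

How high is the climb to this ring, and how does the number depend on the level at which it is evaluated? The saddle point and the minima on both sides were optimised once, and the other levels are single points on those geometries. For the energies a convention is needed: the level is B3LYP-D3(BJ)/def2-SVP in the gas phase and the energies are given in electronic energy, unless something else is named; a barrier is counted from the minimum at the reactant end of the path. The optimisation's own level yields a 58.0 kcal/mol barrier in electronic energy above the minimum at the reactant end of the path at B3LYP-D3(BJ)/def2-SVP in the gas phase. The energy change across the step appears as a reaction energy in electronic energy between the minima at the two ends of the path at B3LYP-D3(BJ)/def2-SVP in the gas phase that comes to 6.5 kcal/mol.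

What remains of these values when the dispersion correction is left out? The single points then give a 58.1 kcal/mol barrier in electronic energy above the minimum at the reactant end of the path at B3LYP/def2-SVP//B3LYP-D3(BJ)/def2-SVP in the gas phase. As for the correction itself, at B3LYP-D3(BJ)/def2-SVP, in electronic energy, the D3(BJ) dispersion term moves the barrier, counted from the minimum at the reactant end of the path, by 0.1 kcal/mol, which counts as about the same. The fragmentation is described here by a reaction energy in electronic energy between the minima at the two ends of the path at B3LYP/def2-SVP//B3LYP-D3(BJ)/def2-SVP in the gas phase that comes to 6.2 kcal/mol.

What does the third level, with another functional and another basis set, make of the same step? Its single points deliver a 63.0 kcal/mol barrier in electronic energy above the minimum at the reactant end of the path at M06-2X/def2-TZVP//B3LYP-D3(BJ)/def2-SVP in the gas phase. For the two fragments it returns a reaction energy in electronic energy between the minima at the two ends of the path at M06-2X/def2-TZVP//B3LYP-D3(BJ)/def2-SVP in the gas phase that comes to 9.8 kcal/mol. In the comparison of barriers, set against B3LYP-D3(BJ)/def2-SVP, M06-2X/def2-TZVP//B3LYP-D3(BJ)/def2-SVP raises the barrier, counted from the minimum at the reactant end of the path, by 5.0 kcal/mol, both in electronic energy in the gas phase.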